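Student: What has to happen in this step, `c1c(cc(C(F)(F)F)cc1NC(N(c1ccc(C)c(OC)[c:1]1)C[CH:2]=[CH2:4])=O)C(F)(F)F>>COc1[c:1]2c(ccc1C)N(C[C@H:2]2[CH2:4])C(Nc1cc(C(F)(F)F)cc(c1)C(F)(F)F)=O`, and how high is its barrier?

Tutor: Take the bonds one at a time. C2-C1 forms, and it is the one new bond in the drawing. C4-C2 is a double bond in the reactant and falls to a single bond in the product. The reaction is a five-membered ring closure by an aryl radical on an allyl group.

Now look at what surrounds the reacting atoms. C1 is the radical carbon of the benzene ring. One of its ring neighbours bears the methoxy group, and the other bears a nitrogen. That nitrogen holds the allyl group, in which C2 is the inner carbon and C4 the terminal methylene. The same nitrogen also holds a carbonyl group, and on the far side of that carbonyl a second nitrogen carries a phenyl ring with two trifluoromethyl groups. In the product, C4 is the radical carbon, a methylene attached to C2. C2 there carries four different groups, so the new ring has a stereocentre at that carbon.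

So the questions are these. How far apart are C2 and C1 in the transition structure, and what does C4-C2 look like there? Set the three pictures side by side. The reactant has C4-C2 of length 1.32 Å at the start of the path. The transition state has a C2-C1 distance of 2.24 Å in the transition state, with C4-C2 measuring 1.36 Å in the transition structure. The product has C2-C1 at 1.52 Å at the product end, with C4-C2 measuring 1.49 Å at the path's product end.

What about the energies: how high does the barrier lie, and how do the two sides compare? For these numbers, energies are gas-phase free energy (low modes treated after Grimme, at 298 K and 1 atm), counted from the path's first minimum. The origin of geometries and energies is a neural network potential, OrbMol v2. The ring closure has a barrier of 5.9 kcal/mol. The calculation places the product at a reaction energy of -28.5 kcal/mol, from the first minimum to the last. The path was followed from one initial conformer. The potential was trained to match ωB97M-V/def2-TZVPD.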